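`Cc1cn(C)[n:5][cH:7]1`

Two bonds change in this step: C7-H7 breaks and N5-H7 forms. In the reactant `Cc1cn(C)[n:5][cH:7]1` the ring has five members, two of them neighbouring nitrogen atoms. One nitrogen bears a methyl group; the other, N5, bears no substituent and is bonded directly to C7, the ring carbon that holds H7. The hydrogen therefore moves between two atoms that are already joined to each other. At the saddle point the reacting atoms N5, C7 and H7 form a ring of three atoms. The product `Cc1[cH+]n(C)[nH:5][c-:7]1` is drawn with the former H7 on N5, a formal negative charge on C7 and a formal positive charge on the ring carbon next to the methylated nitrogen. The molecule as a whole stays neutral, and the five-membered ring and both methyl groups stay in place.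

The saddle point and the minima on both sides of it were optimised at one level only, and every other level enters as a single point on those geometries. Two questions are open. How high is the climb to a saddle point of this shape? By how much does the answer move when the level is changed? For the energies that follow, the level is B3LYP-D3(BJ)/def2-SVP in the gas phase and the energies are given in electronic energy, unless something else is named; a barrier is counted from the minimum at the reactant end of the path.

The shifts come before the barriers, beginning with the level that keeps the basis set of the optimisation. According to the calculation, set against B3LYP-D3(BJ)/def2-SVP, B3LYP/def2-SVP//B3LYP-D3(BJ)/def2-SVP moves the barrier, counted from the minimum at the reactant end of the path, by 0.0 kcal/mol, which counts as about the same, both in electronic energy in the gas phase. The next two levels change both parts of the name. For one of them the calculation gives that, set against B3LYP-D3(BJ)/def2-SVP, M06-2X/def2-TZVP//B3LYP-D3(BJ)/def2-SVP lowers the barrier, counted from the minimum at the reactant end of the path, by 1.1 kcal/mol, both in electronic energy in the gas phase. For the other it gives that, set against B3LYP-D3(BJ)/def2-SVP, ωB97M-V/def2-TZVP//B3LYP-D3(BJ)/def2-SVP lowers the barrier, counted from the minimum at the reactant end of the path, by 2.3 kcal/mol, both in electronic energy in the gas phase.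

The reaction energies are taken in the same order of levels. How does the product minimum stand against the reactant minimum? At the geometry's own level the calculation gives a reaction energy in electronic energy between the minima at the two ends of the path at B3LYP-D3(BJ)/def2-SVP in the gas phase that comes to 49.9 kcal/mol. The single points then give a reaction energy in electronic energy between the minima at the two ends of the path at B3LYP/def2-SVP//B3LYP-D3(BJ)/def2-SVP in the gas phase that comes to 50.0 kcal/mol. Next comes a reaction energy in electronic energy between the minima at the two ends of the path at M06-2X/def2-TZVP//B3LYP-D3(BJ)/def2-SVP in the gas phase that comes to 49.8 kcal/mol. The series closes with a reaction energy in electronic energy between the minima at the two ends of the path at ωB97M-V/def2-TZVP//B3LYP-D3(BJ)/def2-SVP in the gas phase that comes to 48.7 kcal/mol.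

There remain the barriers themselves, again in that order. The calculation finds that the barrier in electronic energy above the minimum at the reactant end of the path in the gas phase, always with the saddle point and the minima on both sides as optimised at B3LYP-D3(BJ)/def2-SVP, comes to 82.2 kcal/mol at B3LYP-D3(BJ)/def2-SVP, 82.1 kcal/mol at B3LYP/def2-SVP, 81.1 kcal/mol at M06-2X/def2-TZVP and 79.9 kcal/mol at ωB97M-V/def2-TZVP.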